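Start with what changes in this ketone reduction on a ruthenium catalyst: `CCc1ccc(-n2ccc3c2C(=O)NCC[C:3]3=[O:5])cc1.[RuH:1]<-1<-2<-3<-4<-5<-6([O]CC[NH:6]6C)<-[cH]6[cH]1[c]5(C(C)C)[cH]2[cH]4[c]36C>>CCc1ccc(-n2ccc3c2C(=O)NCC[C@@H:3]3[OH:5])cc1.[Ru:1]<-1<-2<-3<-4<-56([N:6](C)CC[O]6)<-[c]6([cH]1[cH]5[c]4([cH]3[cH]26)C)C(C)C`

As drawn, C3-H1 and O5-H6 form while Ru1-H1 and N6-H6 break. What happens here is a transfer of two hydrogens, one from ruthenium and one from nitrogen, to a carbonyl group. The ligands on Ru1 at the start include cymene and an amino alkoxide. The cymene ring sits on Ru1 through all its ring carbons. N6 is the amine nitrogen of the chelate, with a methyl group on it and a bond to Ru1, and the alkoxide oxygen also sits on Ru1. The partner is a ketone, C3 double-bonded to O5, in a lactam ring fused to a pyrrole whose nitrogen carries an ethylphenyl group. Both energies and geometries rest on the neural network potential OrbMol v2.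

The drawing leaves a few questions open. Do the catalyst and the ketone stay together as a single unit from start to finish? How far has each hydrogen travelled at the top of the climb? Does the path have a stop on the way?

The two molecules lie together as a single complex at the start and at the end. At the saddle point the hydride lies nearer to carbon than to the metal but still bridges both, and the proton is on the move. C3-H1 is 1.23 Å in the transition state, and at the saddle point Ru1-H1 stands at 1.96 Å. O5-H6 is 1.38 Å at the saddle point, and N6-H6 stands at 1.14 Å in the transition structure. The angle Ru1-H1-C3 is 153° in the transition structure, and the angle N6-H6-O5 measures 171° at the saddle point. At the saddle point O5-C3 is 1.33 Å, and Ru1-N6 measures 2.11 Å at the saddle point. No bond lengths are given for the start and the end, as too few were checked. After the step, C3 carries the new alcohol group, and N6 and the alkoxide oxygen remain on Ru1 beside the cymene ring. The path runs through to the alcohol, and it is less sure that no ion pair, with the hydride alone moved, lies on the way behind a saddle point of its own.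

Now for the energies. OrbMol v2 aims to copy ωB97M-V/def2-TZVPD; a small network trained at that level on similar steps corrected its electronic energies. Zero-point energy is missing from the electronic energies, and a hydrogen moves in this step. Numbers mean gas-phase electronic energy, counted from the starting form. This step has an activation barrier of 16.1 kcal/mol. The barrier is counted from a single arrangement and conformer of the partners, and a lower one may exist. Counted from the start, the final form is 3.3 kcal/mol higher, and that form faces a barrier that comes to 12.8 kcal/mol for the way back. Just this step of the cycle was computed.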